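`[CH:8]#[N+:3][O-:2].CCS(=O)(=O)[C:1]#[N:6]>>CCS(=O)(=O)[c:1]1[o:2][n:3][cH:8][n:6]1`

`Br[C:8]#[N+:3][O-:2].CCS(=O)(=O)[C:1]#[N:6]>>CCS(=O)(=O)[c:1]1[o:2][n:3][c:8](Br)[n:6]1`

The two reactions drawn here belong to one class: read from left to right, each is a 1,3-dipolar cycloaddition of a nitrile oxide to a cyano group.

One change between the two structures: the atom on C8 of the nitrile oxide is hydrogen in the hydrogen member and bromine in the bromo member. Nothing else differs. Each nitrile oxide is a three-atom chain, with C8 triply bonded to N3 and N3 singly bonded to O2, a formal positive charge on N3 and a formal negative charge on O2. The partner is the same molecule in both members, a sulfonyl cyanide: sulfur carries an ethyl group and two double-bonded oxygens, and is also bonded to C1, the carbon of the cyano group. N6 is the nitrogen of that group, triply bonded to C1. Two bonds form in each member: C8-N6 and O2-C1. No bond breaks as drawn, and no atom leaves. The changed group sits directly on a reacting atom: C8 is one end of the new bond C8-N6. Each product is a five-membered oxadiazole ring, running O2, N3, C8, N6, C1 and back to O2. The ethylsulfonyl group stays on C1, and C8 carries its hydrogen or its bromine into the ring.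

The numbers compared are barriers at B3LYP-D3(BJ)/def2-SVP in the gas phase; no structure is optimised anew for the other kind of energy: geometries and harmonic frequencies are those of B3LYP-D3(BJ)/def2-SVP; the zero of both barriers is the separated molecules; a gap is called only where it is larger than 1.0 kcal/mol; the free energies are for 298.15 K, each molecule taken as an ideal gas at 1 atm; two freely moving molecules have become one body at the saddle point, which trades translation and rotation for vibration, and the free energy counts this trade where the electronic energy does not.

The hydrogen member comes to a barrier of 7.5 kcal/mol in electronic energy, the bromo member to one of 4.2 kcal/mol: the two lie 3.3 kcal/mol apart, and the bromo member has the lower barrier.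

The barriers in free energy are 20.1 kcal/mol for the hydrogen member and 17.0 kcal/mol for the bromo member; the bromo member's is the lower by 3.1 kcal/mol.

With the change of the kind of energy the hydrogen member's barrier moves by +12.6 kcal/mol and the bromo member's by +12.8 kcal/mol; taken as the bromo member's barrier less the hydrogen member's, the gap is -3.3 kcal/mol in electronic energy and -3.1 kcal/mol in free energy, a move of 0.2 kcal/mol.

Across 60 counted pairs of 45 reactions in this class, a single barrier moves by a median of 12.4 kcal/mol, the gap of a pair by a median of 0.7 kcal/mol, signs left aside; eight of ten gaps stay within 1.2 kcal/mol; 44 of the pairs have a gap that is called in electronic energy: in free energy the order is kept in 36 of these, turned round in none and too close to call in 8; this pair is among those counted.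

When a further pair of the class is taken up, the gap in free energy is estimated as the gap in electronic energy, plus or minus 1.2 kcal/mol in eight cases of ten; a single barrier is another matter: its median move, 12.4 kcal/mol, is at least twice the gap's, 0.7 kcal/mol; how true the harmonic treatment is lies outside these numbers.

Worked on this pair: a move of 0.2 kcal/mol, within the allowance of 1.2 kcal/mol; the bromo member has the lower barrier in electronic energy and in free energy alike: the order holds.

How often such an estimate holds was counted on some computed cases of the class; for further cases it may hold less often.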